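What the forecaster could see: the structures, the list of the bonds that change, the level and the medium. What it could not see: any number from the calculation. The step as drawn is `C/[CH:6]=[N:5]\[CH:1]=[C:8](/C)C(N)N>>C/[CH:6]=[N+:5]1\[CH-:1][C@:8]1(C)C(N)N`.

Reading the drawing first. C8 carries a methyl group and a diaminomethyl group, and a double bond joins it to C1 in the reactant. C1 is bonded to N5, and a double bond joins N5 to C6, which carries the other methyl group. The product as drawn holds a three-membered ring. Its ring atoms are N5, C1 and C8. C8-N5 is the new bond, and C8-C1 drops to a single bond. N5 now has a formal positive charge and C1 a formal negative charge. The double bond between C6 and N5 is drawn on both sides.

The forecaster reasoned that a conjugated neutral chain would become a three-membered ring with separated charges. It thought that the loss of conjugation and the charged ring would both cost energy. The forecaster judged that no substituent could delocalize the charge in the ring. The forecaster assumed that the bare molecule would feel the whole cost of separating the charges. It expected a barrier in the range of closures of this kind. The forecaster concluded that a step this costly would have a late transition state. The forecaster pictured the forming carbon-nitrogen bond as largely built at that point. That bond should be stretched only modestly beyond its final length in the ring.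

Now to what the calculation says. Unless something else is named, an energy here is an electronic energy at ωB97M-V/def2-TZVP on geometries from B3LYP-D3(BJ)/def2-SVP in the gas phase, and a barrier is counted from the minimum at the reactant end of the path. For the energy of the whole step, the calculation gives a reaction energy in electronic energy between the minima at the two ends of the path at ωB97M-V/def2-TZVP//B3LYP-D3(BJ)/def2-SVP in the gas phase that comes to 55.6 kcal/mol. To close the ring, the molecule has to clear a barrier of 65.2 kcal/mol in electronic energy above the minimum at the reactant end of the path at ωB97M-V/def2-TZVP//B3LYP-D3(BJ)/def2-SVP in the gas phase. The blind forecast of 55.0 kcal/mol for the barrier in electronic energy above the minimum at the reactant end of the path at ωB97M-V/def2-TZVP//B3LYP-D3(BJ)/def2-SVP in the gas phase lies 10.2 kcal/mol under the calculated value.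

Next the new bond. The closed ring has C8-N5 measuring 1.47 Å at the product end of the path. The optimised saddle point has C8-N5 measuring 1.77 Å at the transition state. The forecast of 1.80 Å for C8-N5 is 0.03 Å longer than the calculated value and counts as a hit.

Then how far the bonds have come. The bond orders are of Wiberg's kind, in the IAO basis and the charges are IAO charges, at B3LYP-D3(BJ)/def2-SVP. The computed structure at the saddle point has a C8-N5 bond order of 0.56 at the transition state, with a C8-C1 bond order of 1.20 and a C6-N5 bond order of 1.56. C8-N5 has covered 63% of the way to its product bond order. For the charges on the two atoms of the new bond, the path runs from 0.02 e on C8 at the reactant end of the path to 0.16 e on C8 at the transition state. On the nitrogen side it runs from -0.26 e on N5 at the reactant end of the path to -0.08 e on N5 at the transition state. Along the path the bonds change in one stage. As for the look of the saddle point, the blind forecast that the transition state would be late holds: the saddle point is late.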